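What has to be known before anyone quotes a barrier? Start with what the drawing settles. The step as drawn is `O=C(C(F)(F)F)[c:4]1nc[cH:8][n:5][n:2]1.C1COC(C[C:1]#[CH:3])O1>>O=C(C(F)(F)F)[c:4]1nc[cH:8][cH:3][c:1]1CC1OCCO1.[N:5]#[N:2]`. One reactant has a six-membered ring with three nitrogen atoms. In that ring C4 carries the trifluoroacetyl group and is bonded to N2 and to a further ring nitrogen, C8 carries a hydrogen and is bonded to N5, and N2 and N5 are bonded to each other. In the alkyne, C3 carries a hydrogen, and C1 carries a methylene group that leads to the dioxolane ring. Two bonds form, C4-C1 and C8-C3, and two break, C4-N2 and N5-C8; N2 and N5 leave as dinitrogen.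

As drawn, from left to right, this step is a Diels-Alder reaction of a triazine or pyridazine with an alkyne in which dinitrogen leaves in the same kinetic step.

From the saddle point the path followed at this level leads down to the aromatic ring and dinitrogen and passes the bicyclic adduct's geometry without stopping at a minimum.

How high is the saddle point of this step, and how much does that answer depend on what is being quoted? Which kind of energy is meant, and which level? To fix the terms, here the level is ωB97M-V/def2-TZVP//B3LYP-D3(BJ)/def2-SVP in the gas phase, energies are told in electronic energy and a barrier is measured from the separated molecules, save where something else is named. On that footing the calculation gives a 19.7 kcal/mol barrier at ωB97M-V/def2-TZVP//B3LYP-D3(BJ)/def2-SVP in the gas phase, in electronic energy, above the separated molecules.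

Is bare electronic energy the number to quote? With the vibrations' zero-point term included, the step has a 20.7 kcal/mol barrier at ωB97M-V/def2-TZVP//B3LYP-D3(BJ)/def2-SVP in the gas phase, in electronic energy with zero-point energy, above the separated molecules. The enthalpy gives a 20.0 kcal/mol barrier at ωB97M-V/def2-TZVP//B3LYP-D3(BJ)/def2-SVP in the gas phase, in enthalpy, above the separated molecules. And the free energy? Here the computed value is a 35.8 kcal/mol barrier at ωB97M-V/def2-TZVP//B3LYP-D3(BJ)/def2-SVP in the gas phase, in free energy (harmonic, 1 atm), above the separated molecules.

A sceptic then asks how soft vibrations are handled. In the treatment after Grimme, each vibration's entropy lies between that of a harmonic oscillator and that of a free rotor, the softer the vibration the closer to the rotor, while zero-point energy and enthalpy stay harmonic. That treatment gives a 36.0 kcal/mol barrier at ωB97M-V/def2-TZVP//B3LYP-D3(BJ)/def2-SVP in the gas phase, in free energy (low modes after Grimme, 1 atm), above the separated molecules.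

One choice remains, the standard state. Taken to the molar standard, the harmonic treatment gives a 33.9 kcal/mol barrier at ωB97M-V/def2-TZVP//B3LYP-D3(BJ)/def2-SVP in the gas phase, in free energy (harmonic, 1 M), above the separated molecules. The treatment after Grimme, on the same standard, gives a 34.1 kcal/mol barrier at ωB97M-V/def2-TZVP//B3LYP-D3(BJ)/def2-SVP in the gas phase, in free energy (low modes after Grimme, 1 M), above the separated molecules.

So far one level has carried every number. What do other levels give on the same geometries? Keeping the structures of the saddle point and of the minima on both sides as B3LYP-D3(BJ)/def2-SVP gave them, the barrier in electronic energy above the separated molecules in the gas phase is 11.5 kcal/mol at B3LYP-D3(BJ)/def2-SVP, 21.8 kcal/mol at B3LYP/6-31G(d), 14.9 kcal/mol at PBE0-D3(BJ)/def2-TZVP, 16.3 kcal/mol at ωB97X-D/def2-SVP and 19.7 kcal/mol at ωB97M-V/def2-TZVP. Each can be set against the level that supplied the geometries. To begin, set against B3LYP-D3(BJ)/def2-SVP, B3LYP/6-31G(d)//B3LYP-D3(BJ)/def2-SVP raises the barrier, counted from the separated molecules, by 10.3 kcal/mol; both barriers are in electronic energy in the gas phase. Then, set against B3LYP-D3(BJ)/def2-SVP, PBE0-D3(BJ)/def2-TZVP//B3LYP-D3(BJ)/def2-SVP raises the barrier, counted from the separated molecules, by 3.4 kcal/mol; both barriers are in electronic energy in the gas phase. Finally, set against B3LYP-D3(BJ)/def2-SVP, ωB97X-D/def2-SVP//B3LYP-D3(BJ)/def2-SVP raises the barrier, counted from the separated molecules, by 4.8 kcal/mol; both barriers are in electronic energy in the gas phase.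

Where does the step lead? The path has a reaction energy of -98.3 kcal/mol at B3LYP-D3(BJ)/def2-SVP in the gas phase, in electronic energy, between the minima at the two ends of the path. The step has a reaction energy of -100.5 kcal/mol at ωB97M-V/def2-TZVP//B3LYP-D3(BJ)/def2-SVP in the gas phase, in electronic energy, between the minima at the two ends of the path.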